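At the reactant end of the path stand two molecules, `[H]/N=[CH:8]\[CH2:2]C` and `N[CH:5]=[O:4]`. In the molecule on the left, C8 carries a double bond to nitrogen, a hydrogen and a single bond to the methylene carbon C2, and C2 in turn bears a methyl group. In the molecule on the right, C5 carries a double bond to O4, an amino group and a hydrogen. The reaction as drawn is `[H]/N=[CH:8]\[CH2:2]C.N[CH:5]=[O:4]>>[H]/N=[CH:8]\[O:4][CH:5](N)[CH2:2]C`.

Reading the two sides against each other fixes the bonds at stake. C2-C8 breaks. C2-C5 forms, and C8-O4 forms, so two new bonds appear where one is lost. C5-O4 drops to a single bond. The ethyl group, C2 with its methyl group, thus passes from C8 to C5, and O4 comes to bridge C8 and C5. In the drawn product, C8 keeps its double bond to nitrogen and its hydrogen, and C5 bears O4, the amino group, the ethyl group and a hydrogen. The reacting atoms are C2, C8, O4 and C5, and in the calculation they form a ring of four atoms at the transition state.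

The drawings name the bonds at stake; they say nothing of the energy of the exchange. Two conventions apply to all that comes next. What follows is electronic energy at B3LYP-D3(BJ)/def2-SVP in the gas phase wherever nothing else is named, with each barrier counted from the complex of the two partners, and by bond order is meant the Wiberg bond order in the IAO basis, by charge the IAO charge.

The path has a single stage. Where on that path does the transition state lie? The transition state lies at 44% of the stretch of the path in which the bonds change. The bonds to look at there are C2-C8, C8-O4 and C2-C5: 44% into the stretch of the path in which the bonds change, the electronic energy at B3LYP-D3(BJ)/def2-SVP in the gas phase stands at 89.4 kcal/mol above the complex of the two partners; C2-C5 is 2.34 Å long (bond order 0.23), C8-O4 is 1.64 Å long (0.57), C2-C8 is 2.08 Å long (0.44). How far has the change in bond order gone there? The three forming and breaking bonds have made 44% of their change in bond order at the transition state, on average: by that measure (under 40% early, over 60% late) it is central; where it lies on the way, in per cent of the stretch, is another measure.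

How high is the barrier that the two molecules have to pass? The climb comes out as an 89.4 kcal/mol barrier in electronic energy above the complex of the two partners at B3LYP-D3(BJ)/def2-SVP in the gas phase. Beside it stands a 92.1 kcal/mol barrier in electronic energy above the complex of the two partners at ωB97M-V/def2-TZVP//B3LYP-D3(BJ)/def2-SVP in the gas phase.

C2 and C5 are the atoms to look at next, with C8 beside them: 75% into the stretch of the path in which the bonds change, the electronic energy at B3LYP-D3(BJ)/def2-SVP in the gas phase stands at 59.9 kcal/mol above the complex of the two partners; C2-C5 is 2.04 Å long (bond order 0.74), C8-O4 is 1.42 Å long (0.91), C2-C8 is 2.37 Å long (0.05). At 75% of that stretch the path is not yet at its end: the energy there lies 51.8 kcal/mol above the minimum at the product end of the path. The calculation gives a reaction energy of 8.1 kcal/mol in electronic energy between the minima at the two ends of the path at B3LYP-D3(BJ)/def2-SVP in the gas phase.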